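Every bond survives this step, and each atom keeps its partners from the first frame to the last, as this one drawing holds for both sides: `[NH:5]([c:7]1cccc[cH:1]1)[C:6](=[O:3])[C:2]1=Cc2c(ccc(c2)NC(c2ccccc2)=O)S1(=O)=O`. The origin of the geometries and energies is OrbMol v2 (a neural network potential). Begin your reading at the sulfone. Its sulfur sits in a ring fused to a benzene ring, and it is bonded to C2, a ring carbon that also carries a double bond to its ring neighbour. On C2 hangs the carbonyl carbon C6, which bears O3 and N5. N5 carries H5 and a phenyl ring, attached through C7, with C1 as an ortho carbon of that ring. On the far side of the fused benzene ring sits a benzoylamino group, and you can leave it aside for this walk.

What turns here? The step is a turn about the carbon-nitrogen bond in an N-aryl amide. Look along C6-N5 and name what sits on each end: O3 and C2 on the carbon, H5 and C7 on the nitrogen. The side of O3 is held by C7 at the start and by H5 at the end. The drawing leaves several questions open, and you can take them in turn.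

In which direction does the turn run? The torsion angle O3-C6-N5-H5 is about 170° at the start, 70° at the saddle and about 5° at the end. The torsion angle O3-C6-N5-C7 moves from about -5° at the start to -60° at the transition state and to about -165° at the end. How do the groups on N5 pass O3? At the transition state both groups on N5 lean toward O3, one on each face of the carbonyl plane. Does the turning bond stretch on the way over? At the transition state C6-N5 reads 1.44 Å; it is 1.37 Å at the start and 1.37 Å at the end. Does N5 stay in one plane with its neighbours? At the start the angle sum at N5 is 360°, at the saddle point about 340°, at the end 359°. Does the phenyl ring ride along unmoved? N5-C7 turns as well on the way. At the start the tilt about N5-C7, counted from flat, is about 10°, at the transition state about 30°, at the end about 45°. And what about the sulfone ring at the other end of the carbonyl? A turn about C6-C2 comes with the motion. At the start C6-C2 is 1.49 Å, at the transition state 1.47 Å, at the end 1.49 Å.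

Now for the energies, and first for where they come from. OrbMol v2 imitates ωB97M-V/def2-TZVPD. You read them all on one scale. Gas-phase electronic energy is meant, measured from the first minimum. The turn carries the molecule over a saddle point 11.9 kcal/mol above the start. The barrier comes from a single starting conformer. End minus start comes to 0.5 kcal/mol, and the two count as level. Just one of the two paths over the top was followed.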